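The 4-fluorophenyl member is drawn as `C[SiH2:6][CH2:8]/[CH:7]=[CH:9]/c1ccc(F)cc1>>C[SiH2:6][C@H:9](c1ccc(F)cc1)[CH:7]=[CH2:8]`, and the cyclopentyl member as `C[SiH2:6][CH2:8]/[CH:7]=[CH:9]/C1CCCC1>>C[SiH2:6][C@@H:9](C1CCCC1)[CH:7]=[CH2:8]`. The pair shown is made of two reactions of a single class: from left to right as drawn, a 1,3-silyl shift of an allylsilane each time.

Both reactions share their reacting atoms: Si6, which carries a methyl group and two hydrogens, and the three-carbon chain C8, C7, C9. On the left-hand side of each, the reactant is an allylsilane in which Si6 is bonded to the methylene carbon C8, and C7 and C9 are joined by a double bond. On the right-hand side, the product is again an allylsilane, with Si6 bonded to C9, and C7 and C8 make up a terminal vinyl group. The new bond is Si6-C9, and Si6-C8 is lost; C8-C7 rises to a double bond, and C7-C9 drops to a single bond. C9, an alkene carbon on the left-hand side, is a stereocentre on the right-hand side. The one group changed from one member to the other is the substituent on C9: a benzene ring with fluorine para to the point of attachment in the 4-fluorophenyl member, a saturated five-membered carbon ring in the cyclopentyl member. On both sides this group sits directly on C9, an atom whose bonds change; on the right-hand side it shares that carbon with Si6.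

For both members the reaction energy is taken between the reactant and the product, each at its lowest located minimum, right-hand side less left-hand side; reactants and products keep the structures optimised at B3LYP-D3(BJ)/def2-SVP, at whichever level their energy is computed; neither the kind of energy nor the medium changes: each number is an electronic reaction energy in the gas phase; lower means further towards the negative; at 1.0 kcal/mol or less apart, two reaction energies are too close to call. The 4-fluorophenyl member's reaction energy at B3LYP-D3(BJ)/def2-SVP amounts to 6.2 kcal/mol, the cyclopentyl member's to 3.0 kcal/mol; the two differ by 3.2 kcal/mol, with the cyclopentyl member the lower. Taken at ωB97M-V/def2-TZVP, the reaction energy is 4.2 kcal/mol in the 4-fluorophenyl member's case and 2.7 kcal/mol in the cyclopentyl member's, so that the cyclopentyl member lies 1.5 kcal/mol lower. The difference, the cyclopentyl member's reaction energy less the 4-fluorophenyl member's, is what a formal exchange would cost or give: the cyclopentyl member's reaction forwards together with the 4-fluorophenyl member's backwards. As the level changes, the 4-fluorophenyl member's reaction energy shifts by -2.0 kcal/mol, the cyclopentyl member's by -0.3 kcal/mol; the difference reads -3.2 kcal/mol at B3LYP-D3(BJ)/def2-SVP and -1.5 kcal/mol at ωB97M-V/def2-TZVP and so changes by 1.7 kcal/mol. In this class, where 245 pairs of 186 reactions are counted, a pair's difference changes by a median of 0.6 kcal/mol, against 0.8 kcal/mol for a reaction energy alone, both as sizes; in eight pairs out of ten the change is 1.6 kcal/mol or less; for the 137 pairs that can be ranked at B3LYP-D3(BJ)/def2-SVP, the ranking at ωB97M-V/def2-TZVP is the same in 94, reversed in none and too close to call in 43; this pair is part of that count. For one more pair from the class, take the difference as it stands at B3LYP-D3(BJ)/def2-SVP and use that value at ωB97M-V/def2-TZVP: eight pairs out of ten stay within 1.6 kcal/mol; the lower member stays the lower in 94 of 137 pairs that can be ranked; for a single reaction energy the median shift is 0.8 kcal/mol, above the difference's 0.6 kcal/mol yet under two times that; the counts compare one setting with the other and give no verdict on either level. Carried over unchanged, this pair's difference would be off by 1.7 kcal/mol, outside the 1.6 kcal/mol allowed; the ranking is the same both times: the cyclopentyl member lies lower at B3LYP-D3(BJ)/def2-SVP and at ωB97M-V/def2-TZVP.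

How often such an estimate holds was counted on some computed cases of the class; for further cases it may hold less often.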